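Good morning, everyone; here is the reaction as drawn: `COC(=O)C[C:1]#[N+:9][S-:8].CNC(=O)[CH:7]=[CH2:5]>>CNC(=O)[C@H:7]1[C:1](CC(=O)OC)=[N:9][S:8][CH2:5]1`. What do you find on and next to the reacting atoms? Start with the partner `COC(=O)C[C:1]#[N+:9][S-:8]`. Its reacting chain runs C1, N9, S8: C1 is triply bonded to N9, N9 carries the formal positive charge, and S8, at the end of the chain, carries the formal negative charge. What sits on C1? A methylene group, and that methylene group is joined to the carbonyl carbon of a methyl ester. N9 and S8 carry no substituent. Now the other partner, `[CH2:5]=[CH:7]C(=O)NC`. Its double bond is C7-C5. C5 is a terminal methylene, with two hydrogens and no other group. C7 carries one hydrogen and, directly bonded, the carbonyl carbon of an amide, whose nitrogen bears a methyl group and a hydrogen. You can see the contrast between the two carbonyl groups: on the alkene the amide carbonyl stands directly on a reacting atom, whereas on the other partner a methylene group stands between the ester carbonyl and C1.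

As drawn, from left to right, this step is a 1,3-dipolar cycloaddition of a nitrile sulfide to an alkene.

What has to change? Two bonds form, C1-C7 and S8-C5. Which end meets which? As drawn, C1 bonds to C7, the alkene carbon with the amide, and S8 bonds to C5, the methylene end. Then C7-C5 drops to a single bond, and C1-N9 drops to a double bond. Nothing leaves, and every atom of both partners ends up in one molecule. What do you get? The product is `CNC(=O)[C@@H:7]1[CH2:5][S:8][N:9]=[C:1]1CC(=O)OC`, with a five-membered ring. Read around that ring, you meet C7, C1, N9, S8 and C5. The formal charges are gone. C1 still carries its methylene group with the methyl ester, and C7 still carries its hydrogen and the amide. C7 is now a stereocentre, and the product is drawn with one configuration there.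

How far a bond has come means the share that it has made of its change in Wiberg bond order between the path's two ends; energies are electronic, at B3LYP-D3(BJ)/def2-SVP, in the gas phase, counted from the complex of the two partners. This step's barrier is 10.2 kcal/mol and its reaction energy -34.6 kcal/mol. The saddle point in numbers: C1-C7 2.27 Å (bond order 0.26) and S8-C5 2.66 Å (bond order 0.30). On the mean the two forming bonds have come 29% of their way at the saddle point; the 410 steps of its class computed alike show a median of 27%, eight of ten between 22% and 32%: this step lies inside that span. These steps split at their median reaction energy, -33.6 kcal/mol: the more downhill half has its saddle points at a median of 26%, the other half at 29%: in this class the bonds have come less far at the saddle points of the more downhill steps; this step is of the more downhill half. Three classes, computed alike and ordered by their median reaction energies, each with that median and, behind it, the median of how far the bonds have come at its saddle points: this step's own class, 410 steps: -33.6 kcal/mol, 27%; 90 steps of the kind a Wolff rearrangement: -23.2 kcal/mol, 40%; 128 steps of the kind a loss of dihydrogen from a five-membered ring (a 1,4-elimination across the ring): +10.1 kcal/mol, 47%. Within 5 points of the median of this step's class: there lie eight of ten or more of its steps, and so much a next step of the class has to allow for; less far the more downhill that next step is. For steps of this kind the more reliable ωB97M-V/def2-TZVP puts the reaction energy about 10 kcal/mol lower than B3LYP-D3(BJ)/def2-SVP does, which would make it about -45 kcal/mol for this step. At ωB97M-V/def2-TZVP the median reaction energy for this step's class would be about -44 kcal/mol in place of -33.6 kcal/mol. At ωB97M-V/def2-TZVP the median reaction energy for the Wolff rearrangement would be about -33 kcal/mol in place of -23.2 kcal/mol.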